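Which bonds change in the step `CCCCC/C=C1/C(=O)O[C@@H](C)[C@H]1[OH:2].Cn1cc[n+:5]([C:8](C)=O)c1.CC(C)C(=O)[O-:1]>>CCCCC/C=C1/C(=O)O[C@@H](C)[C@H]1[O:2][C:8](C)=O.CC(C)C(=O)[OH:1].Cn1cc[n:5]c1`, what does its transition state look like, and how high is its barrier?

The substrate is built on a five-membered ring that holds an ester group and bears an exocyclic carbon-carbon double bond. On that ring the hydroxyl group, O2 with H2, stands on the carbon between the carbon with the methyl group and the carbon of the double bond. C8 is the carbonyl carbon of the acetyl methylimidazolium: it bears a methyl group and the carbonyl oxygen, and it is bonded to N5, the ring nitrogen with the positive formal charge. O1 is an oxygen of the isobutyrate, which carries the negative formal charge.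

As drawn, the step is an acyl transfer from an acyl imidazolium ion to an alcohol, with a carboxylate taking the proton.

At C8, O2-C8 forms and C8-N5 breaks. At H2, H2-O1 forms and O2-H2 breaks. What lengths do these bonds have at the saddle point? Is H2 nearer to O2 or to O1 there, and is C8 nearer to O2 or to N5?

Take H2. The hydroxyl group of the reactant has O2-H2 of length 1.01 Å in the path's first minimum. The transition state shows O2-H2 of length 1.40 Å in the transition structure beside an H2-O1 distance of 1.07 Å in the transition structure. The acid among the products has H2-O1 at 0.98 Å at the path's end.

Now take C8. The acetyl methylimidazolium has a C8-N5 length of 1.45 Å at the path's start. The optimised transition state has C8-N5 at 1.51 Å in the transition state beside O2-C8 at 2.08 Å at the transition state. The ester among the products has O2-C8 measuring 1.36 Å at the product end.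

Wiberg bond orders were computed with GFN2-xTB. How far has each bond changed at the transition state? Around H2 the structure has an O2-H2 bond order of 0.22 at the saddle point and an H2-O1 bond order of 0.62. Around C8 it has an O2-C8 bond order of 0.27 and a C8-N5 bond order of 0.84.

That leaves the energy of the step.

The neural network potential OrbMol v2 produced the energies and structures. The potential was trained to match ωB97M-V/def2-TZVPD. A small network taught on like steps at the potential's target DFT level adjusted the electronic energies and left the geometries unchanged.

Barriers are counted from the reactant-side minimum, in gas-phase electronic energy; in that minimum the molecules lie together as a single complex.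

How high is the barrier? This step has a 10.3 kcal/mol barrier. And where does the step finish? The calculation finds a reaction energy that comes to -12.6 kcal/mol between the minima at either end, the products lying together as one complex. The start is one located arrangement of the partners, in one conformer, which need not be the lowest. Zero-point energy is missing from the electronic energies, and a hydrogen moves in this step. The path ends with the imidazole off the carbon, and a shallow adduct in between cannot be ruled out at the reference level.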